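Two bonds have to be made in `C[C:2]#[N+:3][O-:6].CO[C:7]1=[CH:5]CCC1=O>>CO[C@@:7]12C(=O)CC[C@@H:5]1[C:2](C)=[N:3][O:6]2`: C2-C5 and O6-C7. As drawn, C2-N3 drops to a double bond and C5-C7 drops to a single bond, while the bond between N3 and O6 is drawn single on both sides. No atom leaves and no hydrogen moves. The partner `C[C:2]#[N+:3][O-:6]` is a nitrile oxide: a chain of C2, N3 and O6 with a methyl group on C2, a triple bond between C2 and N3, a formal positive charge on N3 and a formal negative charge on O6. The partner `CO[C:7]1=[CH:5]CCC1=O` is a cyclopentenone, a ring of five carbons that holds a ketone. Its double bond joins C5 and C7. C7 carries the methoxy group and is bonded to the carbonyl carbon, whereas C5 carries one hydrogen and is bonded to a methylene group. A second methylene group links that one to the carbonyl carbon.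

Each end of the chain takes one alkene carbon: C2 goes to C5, the carbon with the hydrogen, and O6 goes to C7, the carbon with the methoxy group. Following the labels round, C2, N3, O6, C7 and C5 make up a new five-membered ring in `CO[C@:7]12[O:6][N:3]=[C:2](C)[C@H:5]1CCC2=O`. In this product C2 keeps its methyl group and is doubly bonded to N3, and the formal charges are gone. C7 now bears the methoxy oxygen, O6, C5 and the carbonyl carbon, while C5 bears its hydrogen, C2, C7 and a methylene carbon. Both are stereocentres as drawn. The old ring survives as a cyclopentanone and shares the C5-C7 edge with the new ring, which gives a fused bicycle. The ketone and the methoxy group are drawn unchanged on both sides. Both new bonds belong to the same step, and at the saddle point the reacting atoms form a ring of five atoms. How high is this saddle point?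

No structure was relaxed in a solvent: each number there rests on single points at the gas-phase geometries and is set against the gas phase; energies are electronic, at B3LYP-D3(BJ)/def2-SVP, the barrier counted from the complex of the two partners; 0.5 kcal/mol or less counts as about the same. For this cycloaddition the calculation gives a barrier of 15.0 kcal/mol in the gas phase. With the conductor-like model, acetonitrile lowers the barrier by 1.7 kcal/mol; toluene lowers it by 0.8 kcal/mol. With SMD, acetonitrile lowers the barrier by 1.6 kcal/mol; toluene lowers it by 0.3 kcal/mol: the second counts as about the same as in the gas phase. The conductor-like model and SMD lie within 0.5 kcal/mol of each other in the barrier, for each solvent. Charges are IAO charges. The labelled atoms are C2, N3 and O6 of the nitrile oxide and C5 and C7 of the ring alkene, and at them C2-C5 and O6-C7 form, C2-N3 drops to a double bond and C5-C7 drops to a single bond. At the transition state the labelled atoms bear about as much charge, signs aside, as at the reactant end of the path. Of every 100 steps computed alike whose labelled atoms bear about as much charge, signs aside, at the transition state, acetonitrile in the conductor-like model lowers the barrier in 48, leaves it about the same in 35 and raises it in 17: this step is one of the 48 with the lower barrier; in SMD acetonitrile lowers this step's barrier.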